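In this case the forecaster could see the structures, the bonds that change, the level and the medium; it could see no number of the calculation, neither an energy nor a length. The reaction as drawn is `C1C[N:4](CCC1)C[C@@H]1CN(c2c3ccc(Cl)cc3ncc2)N=N1.[CH3:9][Cl:3]>>n1c2cc(ccc2c(cc1)N1C[C@H](N=N1)C[N+:4]1([CH3:9])CCCCC1)Cl.[Cl-:3]`. The change drawn is an SN2 attack on an alkyl halide by a tertiary amine. The substrate carries a saturated six-membered ring whose nitrogen, N4, is bonded to three carbons; one of these is a methylene carbon linking that ring to a five-membered ring with three nitrogens. The chloromethane brings C9 and Cl3. N4-C9 forms and C9-Cl3 breaks, so two neutral reactants give a cation with four carbons on N4 and a chloride anion. What could not be seen was the energy this costs and the extent of each bond change at the transition state.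

The forecaster judged N4 the most nucleophilic site able to react. It reasoned that the methyl carbon should tolerate the groups around N4. The forecaster reasoned that charge must separate between two neutral reactants, and it expected this to cost energy. It thought that the alkyl groups on nitrogen and the large polarizable ring system should help to support the positive charge. The forecaster judged the chlorine-bearing ring system too remote to change N4 much. The forecaster inferred a single figure for the barrier from these arguments. The forecaster expected a late transition state because the ionic side should be high in energy. It expected N4-C9 to be fairly advanced and C9-Cl3 to be stretched past its normal length.

Energy comes up for discussion here. A neural network potential named OrbMol v2 yielded energies and coordinates. The scale is gas-phase electronic energy, from the complex of both partners, except where stated. The calculation arrives at a barrier that comes to 31.0 kcal/mol. The blind forecast of 25.0 kcal/mol for the barrier lies 6.0 kcal/mol under the calculated value. One initial conformer lies behind the barrier.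

Geometry at the transition state comes next, with N4-C9-Cl3 at 177° in the transition state. Wiberg bond orders and charges are from GFN2-xTB. On the nitrogen side stands an N4-C9 bond order of 0.44 at the transition state. Two lengths frame that bond: N4-C9 measuring 1.50 Å at the product end and N4-C9 measuring 1.92 Å at the saddle. The guess of 1.98 Å for N4-C9 is 0.06 Å longer than the calculated value. On the chlorine side stands a C9-Cl3 bond order of 0.48. The reference for this bond is C9-Cl3 measuring 1.79 Å at the reactant end of the path, set against C9-Cl3 measuring 2.35 Å at the saddle. The forecast of 2.40 Å for C9-Cl3 is 0.05 Å longer than the calculated value. The potential imitates ωB97M-V in def2-TZVPD.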